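`C[CH:3]=[CH2:1].[H]/N=C\[NH:9][OH:5]`

Let us put the bonds on the board. C3-H9 forms and C1-H5 forms on the propene side; on the other partner H9-N9 breaks and H5-O5 breaks. Both hydrogens leave one molecule and both arrive on the alkene, and the reacting atoms form a ring of six at the transition state. Written out for the iminomethyl (cis) member, the step is `C[CH:3]=[CH2:1].[H]/N=C\[NH:9][OH:5]>>[H]/N=C\[N:9]=[O:5].C[CH2:3][CH3:1]`.

Now the one change. We keep the alkene `C=CC` and swap the group on N9: in `[H]/N=C\[NH:9][OH:5]` it is an iminomethyl group, in `OC[NH:9][OH:5]` a hydroxymethyl group. N9 is itself a reacting atom. It gives up H9, and it is bonded to O5, which gives up H5. What does the swap do to the barrier? Which of the four bonds to hydrogen responds at the saddle point, those at N9 or those one atom further on? Where does each step end?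

For the energies we need a convention: energies are given in electronic energy at ωB97M-V/def2-TZVP//B3LYP-D3(BJ)/def2-SVP in the gas phase, unless something else is named, and a barrier is counted from the complex of the two partners. With that in place, going from the hydroxymethyl member to the iminomethyl (cis) member raises the barrier in electronic energy above the complex of the two partners at ωB97M-V/def2-TZVP//B3LYP-D3(BJ)/def2-SVP in the gas phase by 5.8 kcal/mol, from 41.0 kcal/mol to 46.8 kcal/mol.

We turn to the two transition states, and one more convention is needed: the charges are IAO charges and the bond orders are of Wiberg's kind, in the IAO basis, at B3LYP-D3(BJ)/def2-SVP. The group sits on N9, and we begin with the bond that N9 gives up. In the optimised structures, N9-H9 at the transition state of the hydroxymethyl member, 1.14 Å, and H9-N9 at the transition state of the iminomethyl (cis) member, 1.15 Å, are about the same. The same hydrogen is travelling to C3, and there C3-H9 at the transition state of the hydroxymethyl member, 1.54 Å, and that bond at the transition state of the iminomethyl (cis) member, 1.53 Å, are about the same. Within the iminomethyl (cis) member, at the transition state of the iminomethyl (cis) member, H9-N9 and C3-H9 are about equally far along; for the other member, N9-H9 and C3-H9 are about equally far along at the transition state of the hydroxymethyl member.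

Next comes the neighbour of N9, the oxygen O5 with its hydrogen H5. Here O5-H5 at the transition state of the hydroxymethyl member, 1.45 Å, is shorter than H5-O5 at the transition state of the iminomethyl (cis) member, 1.63 Å. At the receiving carbon, C1-H5 at the transition state of the hydroxymethyl member, 1.22 Å, is longer than that bond at the transition state of the iminomethyl (cis) member, 1.16 Å. How do the two hydrogen transfers stand against each other inside each member? The calculation finds that at the transition state of the iminomethyl (cis) member, H5-O5 is further along than H9-N9, and at the transition state of the hydroxymethyl member, O5-H5 is further along than N9-H9. As for the place of the saddle point on the path, the transition state is central in both members.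

What about the charges on the atoms nearest the swap? On the substituted nitrogen, the charge on N9 at the transition state of the hydroxymethyl member, -0.07 e, is more negative than that at the transition state of the iminomethyl (cis) member, -0.02 e. On its oxygen neighbour, the charge on O5 at the transition state of the hydroxymethyl member, -0.39 e, and that at the transition state of the iminomethyl (cis) member, -0.38 e, are about the same.

That leaves the end of each path, where the nitroso products `[H]/N=C\N=O` and `O=NCO` stand beside propane: the reaction energy in electronic energy between the minima at the two ends of the path at ωB97M-V/def2-TZVP//B3LYP-D3(BJ)/def2-SVP in the gas phase for the hydroxymethyl member, 2.3 kcal/mol, is lower than that for the iminomethyl (cis) member, 12.4 kcal/mol.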